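Start with what is drawn, and ask what it commits us to: `O=[C:1]1[C@H:8]2[C@H](Cl)C[C@H:2]([CH:9]=[CH:4]2)[O:6]1>>O=[C:1]=[O:6].Cl[C@@H]1C[CH:2]=[CH:9][CH:4]=[CH:8]1`.

On seeing these structures the forecaster thought of one event in which the rigid cage would fall apart and carbon dioxide would leave.

The step drawn here, read from left to right, is a retro-Diels-Alder loss of carbon dioxide from the bicyclic adduct of a 2-pyrone and an alkene.

What can be read off the drawing alone? The carbonyl carbon C1 is bound to C8, and its ring oxygen O6 is bound to C2, so this two-atom bridge spans the carbocycle. Two bonds must break, C8-C1 and C2-O6. C8-C4 rises to a double bond, and so does C9-C2. C4-C9 drops to a single bond. O6-C1 rises to a double bond in carbon dioxide. The chlorine stays on its saturated ring carbon on both sides of the arrow.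

That settles the connections and nothing else, so what would somebody estimate from here? The forecaster reasoned that C2-O6 and C8-C1 would lengthen together. It expected electrons to flow into the new pi system as the ring became a conjugated diene.

And the cost of all this? The forecaster reasoned that the driving force would be large, since a stable linear molecule and a conjugated diene would replace the bicyclic ester. It expected a barrier beneath that of a simple bond rupture. It also thought that the rigid cage would need considerable stretching before the new conjugation paid for it.

Which of the two bonds should stretch further? The forecaster argued that the carbon-oxygen bond would be the weaker of the pair. Both bonds should be long at the saddle point, and the forecaster pictured C2-O6 as the longer of the two. The forecaster concluded that the transition state would be central, with both bonds stretched and the diene only partly formed.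

Each of these claims can be tested, beginning with the height. A height means nothing until its reference is named. What follows is free energy (harmonic, 1 atm) at ωB97M-V/def2-TZVP on geometries from B3LYP-D3(BJ)/def2-SVP in the gas phase, with each barrier counted from the reactant at its lowest located minimum, wherever nothing else is named.

For the climb from the bicyclic lactone, the calculation gives a 34.5 kcal/mol barrier at ωB97M-V/def2-TZVP//B3LYP-D3(BJ)/def2-SVP in the gas phase, in free energy (harmonic, 1 atm), above the reactant at its lowest located minimum. The blind forecast of 32.0 kcal/mol for the barrier in free energy (harmonic, 1 atm) above the reactant at its lowest located minimum at ωB97M-V/def2-TZVP//B3LYP-D3(BJ)/def2-SVP in the gas phase was 2.5 kcal/mol too low.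

What lies on the far side of that barrier? The balance of the whole step comes out as a -18.8 kcal/mol reaction energy at ωB97M-V/def2-TZVP//B3LYP-D3(BJ)/def2-SVP in the gas phase, in free energy (harmonic, 1 atm), between the separate, relaxed molecules of the two sides.

Now the geometry, one bond at a time, since a single pair of lengths could hide a great deal. The carbon-carbon bond of the bridge comes first. The optimised structures show a C8-C1 distance of 1.53 Å at the reactant end of the path and a C8-C1 distance of 1.79 Å at the transition state. The forecast of 2.15 Å for C8-C1 was 0.36 Å too long.

The carbon-oxygen bond needs the same check. In the calculation it has a C2-O6 distance of 1.45 Å at the reactant end of the path and a C2-O6 distance of 2.19 Å at the transition state. The forecast of 2.25 Å for C2-O6 was 0.06 Å too long, which counts as a hit.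

A distance is only one measure of a bond, so what do the electrons say? By bond order is meant the Wiberg bond order in the IAO basis, by charge the IAO charge, at B3LYP-D3(BJ)/def2-SVP.

The two breaking bonds carry a C8-C1 bond order of 0.59 at the transition state and a C2-O6 bond order of 0.27. Around the ring the saddle point has a C8-C4 bond order of 1.25, a C9-C2 bond order of 1.42 and a C4-C9 bond order of 1.47. The leaving unit has an O6-C1 bond order of 1.50.

Does charge shift on the oxygen that leaves? The calculation has a charge of -0.34 e on O6 at the reactant end of the path and a charge of -0.44 e on O6 at the transition state.

Is there any stop along the way, an intermediate to account for? The path runs in one stage.

One question remains: how far has each breaking bond come at the top? C8-C1 has made 36% of its change in bond order at the transition state, and C2-O6 has made 70% of its change in bond order. At the transition state, C2-O6 is further along than C8-C1. The two breaking bonds have made 53% of their change in bond order on average at the transition state, and the saddle point has a synchronicity of 0.68 at the transition state. The blind forecast that the transition state would be central holds: the transition state is central.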